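`c1ccc([N+:4](=[CH2:8])[O-:6])cc1.FC(F)[C:5]#[CH:3]>>FC(F)[C:5]1=[CH:3][O:6][N:4](c2ccccc2)[CH2:8]1`

`c1ccc([N+:4](=[CH2:8])[O-:6])cc1.N#CC[C:5]#[CH:3]>>N#CC[C:5]1=[CH:3][O:6][N:4](c2ccccc2)[CH2:8]1`

The two reactions drawn here belong to one class: read from left to right, each is a 1,3-dipolar cycloaddition of a nitrone to an alkyne.

The difluoromethyl member and the cyanomethyl member differ at one place: the group on C5 of the alkyne. In the difluoromethyl member, C5 carries a carbon with two fluorines and one hydrogen; in the cyanomethyl member, it carries a methylene bearing a cyano group. The rest of the drawing is shared. The nitrone is the same molecule in both reactions: its methylene end, C8, is double-bonded to N4, which carries a phenyl ring and a positive charge, and O6, with a negative charge, is bonded to N4. Each alkyne has a triple bond between C5 and C3, and C3 is the terminal carbon, with one hydrogen on it. Two new bonds form, C8-C5 and O6-C3, and no bond breaks. C8-N4 drops to a single bond, and C5-C3 is a double bond in the product. The changed group therefore stands directly on an atom that takes up a new bond, C5. Each product is a neutral ring of five atoms, C5, C3, O6, N4 and C8, and the phenyl ring stays on N4.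

Each structure is the one optimised at B3LYP-D3(BJ)/def2-SVP, whatever the level of its energy; two barriers that lie 1.0 kcal/mol or less apart count as too close to call; the zero of both barriers is the separated molecules; the numbers compared are electronic energies in the gas phase.

At M06-2X/def2-TZVP the barrier is 7.5 kcal/mol for the difluoromethyl member and 10.1 kcal/mol for the cyanomethyl member; between the two lies a gap of 2.6 kcal/mol, the difluoromethyl member being the lower.

The difluoromethyl member comes to a barrier of 6.7 kcal/mol at ωB97M-V/def2-TZVP, the cyanomethyl member to one of 9.1 kcal/mol; the difluoromethyl member's is the lower by 2.4 kcal/mol.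

The difluoromethyl member's barrier moves by -0.8 kcal/mol from M06-2X/def2-TZVP to ωB97M-V/def2-TZVP, the cyanomethyl member's by -1.0 kcal/mol; the gap between the two, counted as the cyanomethyl member's barrier less the difluoromethyl member's, changes from +2.6 kcal/mol to +2.4 kcal/mol, by 0.2 kcal/mol.

Across 292 counted pairs of 296 reactions in this class, the median size of a barrier's move is 1.2 kcal/mol, that of a gap's move 0.2 kcal/mol; 0.3 kcal/mol or less is the move of eight gaps in ten; 196 of the pairs have a gap that is called at M06-2X/def2-TZVP: at ωB97M-V/def2-TZVP the order is kept in 182 of these, turned round in none and too close to call in 14; this pair is one of those counted.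

Turning to a further pair of the class, what the gap is at M06-2X/def2-TZVP serves as the estimate at ωB97M-V/def2-TZVP, and eight of ten stay within 0.3 kcal/mol of that; a single barrier is another matter: its median move, 1.2 kcal/mol, is at least twice the gap's, 0.2 kcal/mol; these numbers are on the change of level alone, not on how true either level is.

Worked on this pair: a move of 0.2 kcal/mol, within the allowance of 0.3 kcal/mol; the pair's order holds: the difluoromethyl member has the lower barrier at M06-2X/def2-TZVP and at ωB97M-V/def2-TZVP.

How often such an estimate holds was counted on some computed cases of the class; for further cases it may hold less often.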